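`Cl[C:4]#[N+:8][N-:6]c1ccccc1.COC(OC)[C:5]#[CH:9]>>COC(OC)[c:5]1[c:4](Cl)[n:8][n:6](-c2ccccc2)[cH:9]1`

`Cl[C:4]#[N+:8][N-:6]c1ccccc1.Fc1cccc([C:5]#[CH:9])c1>>Fc1cccc(-[c:5]2[c:4](Cl)[n:8][n:6](-c3ccccc3)[cH:9]2)c1`

The two reactions drawn here belong to one class: read from left to right, each is a 1,3-dipolar cycloaddition of a nitrile imine to an alkyne.

Same in both: the nitrile imine, drawn with a chlorine on C4, a triple bond C4-N8, a positive charge on N8, a negative charge on N6 and a phenyl ring on N6. Its partner each time is a terminal alkyne, with the triple bond C5-C9, a hydrogen on C9 and a substituent on C5. Two bonds form, C4-C5 and N6-C9, the same two in both members. Nothing drawn breaks. C4, N8 and N6 of the nitrile imine join C5 and C9 of the alkyne in a ring of five atoms, and the two formal charges are gone from the drawing.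

The one group that changes is the substituent on C5. In the dimethoxymethyl member it is a carbon carrying two methoxy groups and a hydrogen, attached to C5 through that carbon. In the 3-fluorophenyl member it is a benzene ring attached to C5 through one ring carbon, with the fluorine meta to that carbon. Either way the group stands directly on a reacting atom, C5, one end of the new bond C4-C5; the fluorine lies further off, out in the group's own ring.

Products: each member gives a pyrazole, with the chlorine on C4, the phenyl ring on N6 and the hydrogen on C9. The two pyrazoles differ in the group on C5, dimethoxymethyl in one and 3-fluorophenyl in the other.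

A barrier means, for both members, the height above the separated molecules; the numbers compared are electronic energies in the gas phase; a gap is called only where it is larger than 1.0 kcal/mol; each structure is the one optimised at B3LYP-D3(BJ)/def2-SVP, whatever the level of its energy.

At M06-2X/def2-TZVP, the dimethoxymethyl member has a barrier of 5.0 kcal/mol and the 3-fluorophenyl member one of 7.3 kcal/mol: the two lie 2.3 kcal/mol apart, and the dimethoxymethyl member has the lower barrier.

The dimethoxymethyl member comes to a barrier of 3.6 kcal/mol at ωB97M-V/def2-TZVP, the 3-fluorophenyl member to one of 5.3 kcal/mol; between the two lies a gap of 1.7 kcal/mol, the dimethoxymethyl member being the lower.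

The change from M06-2X/def2-TZVP to ωB97M-V/def2-TZVP moves the dimethoxymethyl member's barrier by -1.4 kcal/mol and the 3-fluorophenyl member's by -2.0 kcal/mol; taken as the 3-fluorophenyl member's barrier less the dimethoxymethyl member's, the gap is +2.3 kcal/mol at M06-2X/def2-TZVP and +1.7 kcal/mol at ωB97M-V/def2-TZVP, a move of 0.6 kcal/mol.

Over 97 counted pairs, made of 120 reactions of this class, a single barrier moves by a median of 1.6 kcal/mol, the gap of a pair by a median of 0.2 kcal/mol, signs left aside; eight of ten gaps keep within 0.6 kcal/mol; of the 60 pairs whose gap is called at M06-2X/def2-TZVP, the order is kept at ωB97M-V/def2-TZVP by 56, turned round by none and too close to call for 4; the count holds this pair too.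

If a further pair of this class is in question, what the gap is at M06-2X/def2-TZVP serves as the estimate at ωB97M-V/def2-TZVP, and 0.6 kcal/mol is what eight of ten keep within; a barrier by itself moves by 1.6 kcal/mol in the median, at least twice as far as a gap (0.2 kcal/mol); these numbers are on the change of level alone, not on how true either level is.

The gap of this pair moves by 0.6 kcal/mol, which lies within the 0.6 kcal/mol of eight in ten; the dimethoxymethyl member has the lower barrier at M06-2X/def2-TZVP and at ωB97M-V/def2-TZVP alike: the order holds.

How often such an estimate holds was counted on some computed cases of the class; for further cases it may hold less often.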